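`N#Cc1cccc(/[C:11]([CH:8]=[CH2:4])=[CH:9]/[CH:10]=[CH:3]\[CH3:2])c1`

On this open chain a methyl group, C2, sits on C3 at one end, and a bare methylene, C4, stands at the other end, attached to C8. Between them lie three conjugated double bonds, and the aryl group hangs from the middle of the chain: `N#Cc1cccc(/[C:11]([CH:8]=[CH2:4])=[CH:9]/[CH:10]=[CH:3]\[CH3:2])c1>>N#Cc1cccc([C:11](=[CH:8]/[CH3:4])/[CH:9]=[CH:10]\[CH:3]=[CH2:2])c1`. As drawn, from left to right, this step is a [1,7]-sigmatropic hydrogen shift.

Walking along the chain from the methyl group, the seven carbons run C2, C3, C10, C9, C11, C8, C4. In the reactant the double bonds are C3-C10, C9-C11 and C8-C4. H2 is one of the three hydrogens on C2. C3, C10, C9 and C8 each carry one hydrogen, and C4 carries two. C11 is the one chain carbon with no hydrogen: it bears the aryl group, a benzene ring with a cyano group meta to the chain. That substituted carbon stands two bonds from C4, the carbon that receives the hydrogen, and four bonds from C2, the carbon that gives it up.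

The H2-C2 bond breaks and the H2-C4 bond forms. Along the chain, C2-C3 rises to a double bond, C3-C10 drops to a single bond, C10-C9 rises to a double bond, C9-C11 drops to a single bond, C11-C8 rises to a double bond, and C8-C4 drops to a single bond. The aryl ring and its cyano group take part in none of these changes.

The product has a new methyl group, C4 with the former H2, on C8, and a new methylene end at C2, which now bears two hydrogens. C11 keeps the aryl group and now carries its double bond to C8.

Electronic energies in the gas phase, barriers from the reactant at its lowest located minimum; both levels on geometries from B3LYP-D3(BJ)/def2-SVP. Between B3LYP/def2-SVP and B3LYP-D3(BJ)/def2-SVP this step's barrier moves by -2.0 kcal/mol: from 23.7 kcal/mol to 21.7 kcal/mol. The class's own record, 151 steps computed alike: a median move of -2.3 kcal/mol, eight of ten from -5.0 kcal/mol to -0.9 kcal/mol: this step lies inside that span. In eight of ten or more of these steps the class's median, added to the barrier at B3LYP/def2-SVP, gave the barrier at B3LYP-D3(BJ)/def2-SVP to within 2.7 kcal/mol: on a next step of the class computed alike allow for that much. On this step itself 23.7 kcal/mol with the median added gives 21.4 kcal/mol, 0.3 kcal/mol from the 21.7 kcal/mol at B3LYP-D3(BJ)/def2-SVP: within that allowance.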